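Look at the two molecules before you think about any energy. The diene `CO[C:9]1=[CH:8][CH:5]=[CH:7]C1` is a ring of five carbon atoms, and its conjugated carbons run C9, C8, C5, C7. What sits on them? C9 carries a methoxy group; C8, C5 and C7 carry one hydrogen each. A ring methylene group links C9 and C7. The partner, `[CH2:2]=[CH2:1]`, is ethene: two methylene ends, C1 and C2, with nothing else attached.

Now read the product, `CO[C@:9]12C[C@H:7]([CH:5]=[CH:8]1)[CH2:1][CH2:2]2`. Which bonds are new? C9-C2 forms and C7-C1 forms. C9-C8 drops to a single bond, C5-C7 drops to a single bond, and C2-C1 drops to a single bond. C8-C5 rises to a double bond. The old methylene group ends up as a bridge, and the methoxy group stands on the bridgehead C9. At the saddle point the reacting atoms form a ring of six atoms.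

You now know what happens. How high is the barrier, and how does the number depend on the level that is named with it? You need a convention here: barriers are counted from the separated molecules; unless something else is named they are given in electronic energy, in the gas phase, at B3LYP-D3(BJ)/def2-SVP. The saddle point and the minima on both sides were optimised at that level, and every other level is a single point on those geometries.

Start with the geometry's own level. There the calculation finds a 14.3 kcal/mol barrier in electronic energy above the separated molecules at B3LYP-D3(BJ)/def2-SVP in the gas phase. The reaction energy comes out as a -25.6 kcal/mol reaction energy in electronic energy between the separate, relaxed molecules of the two sides at B3LYP-D3(BJ)/def2-SVP in the gas phase.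

What does the next level say? On the same geometries you obtain a 16.9 kcal/mol barrier in electronic energy above the separated molecules at M06-2X/6-311+G(d,p)//B3LYP-D3(BJ)/def2-SVP in the gas phase. Against the starting level, going from B3LYP-D3(BJ)/def2-SVP to M06-2X/6-311+G(d,p)//B3LYP-D3(BJ)/def2-SVP, in electronic energy in the gas phase, raises the barrier, counted from the separated molecules, by 2.5 kcal/mol. For the two sides of the step you get a -27.9 kcal/mol reaction energy in electronic energy between the separate, relaxed molecules of the two sides at M06-2X/6-311+G(d,p)//B3LYP-D3(BJ)/def2-SVP in the gas phase.

Then turn to the third name. Here you read a 14.0 kcal/mol barrier in electronic energy above the separated molecules at PBE0-D3(BJ)/def2-TZVP//B3LYP-D3(BJ)/def2-SVP in the gas phase. As for the shift, going from B3LYP-D3(BJ)/def2-SVP to PBE0-D3(BJ)/def2-TZVP//B3LYP-D3(BJ)/def2-SVP, in electronic energy in the gas phase, moves the barrier, counted from the separated molecules, by 0.3 kcal/mol, which counts as about the same. With it goes a -30.6 kcal/mol reaction energy in electronic energy between the separate, relaxed molecules of the two sides at PBE0-D3(BJ)/def2-TZVP//B3LYP-D3(BJ)/def2-SVP in the gas phase.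

One level remains, and its reaction energy is a -26.6 kcal/mol reaction energy in electronic energy between the separate, relaxed molecules of the two sides at ωB97X-D/def2-TZVP//B3LYP-D3(BJ)/def2-SVP in the gas phase. And the barrier? It is a 20.9 kcal/mol barrier in electronic energy above the separated molecules at ωB97X-D/def2-TZVP//B3LYP-D3(BJ)/def2-SVP in the gas phase. Set beside the geometry's own level, going from B3LYP-D3(BJ)/def2-SVP to ωB97X-D/def2-TZVP//B3LYP-D3(BJ)/def2-SVP, in electronic energy in the gas phase, raises the barrier, counted from the separated molecules, by 6.6 kcal/mol.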